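`O1[CH2:1][CH:7]1[OH:2].C[CH:9]=[O:8]`

Two bonds have to be made and two broken. C1-C9 forms between the ring methylene carbon of `O1[CH2:1][CH:7]1[OH:2]` and the carbonyl carbon of `C[CH:9]=[O:8]`, and H2-O8 forms as the hydroxyl hydrogen passes to the carbonyl oxygen. C7-C1 breaks, which opens the three-membered ring at its carbon-carbon edge, and O2-H2 breaks at the hydroxyl group. The ring oxygen stays bonded to both C1 and C7. In the product `C[CH:9]([OH:8])[CH2:1]O[CH:7]=[O:2]` it therefore links the new carbon chain to a formyl group. C7-O2 rises to a double bond, and C9-O8 drops to a single bond that now carries the hydroxyl hydrogen. At the saddle point the reacting atoms C1, C7, O2, H2, O8 and C9 form a ring of six atoms. The saddle point and the minima on both sides were optimised at B3LYP-D3(BJ)/def2-SVP in the gas phase; each other level is a single point on those geometries.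

How high is the barrier of this step, and how much does the number move when the level changes? For what comes next, energies are given in electronic energy at B3LYP-D3(BJ)/def2-SVP in the gas phase, unless something else is named, and a barrier is counted from the separated molecules. At the level of the geometries the calculation gives a 25.0 kcal/mol barrier in electronic energy above the separated molecules at B3LYP-D3(BJ)/def2-SVP in the gas phase. With the same functional taken without its dispersion term, the calculation gives a 30.5 kcal/mol barrier in electronic energy above the separated molecules at B3LYP/def2-SVP//B3LYP-D3(BJ)/def2-SVP in the gas phase. With the other functional and its own basis set, the calculation gives a 32.1 kcal/mol barrier in electronic energy above the separated molecules at ωB97M-V/def2-TZVP//B3LYP-D3(BJ)/def2-SVP in the gas phase.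

The shifts against the level of the geometries come in the same order. By the calculation, going from B3LYP-D3(BJ)/def2-SVP to B3LYP/def2-SVP//B3LYP-D3(BJ)/def2-SVP, in electronic energy in the gas phase, raises the barrier, counted from the separated molecules, by 5.5 kcal/mol. Likewise, going from B3LYP-D3(BJ)/def2-SVP to ωB97M-V/def2-TZVP//B3LYP-D3(BJ)/def2-SVP, in electronic energy in the gas phase, raises the barrier, counted from the separated molecules, by 7.1 kcal/mol.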